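`C[Si:3](C)(C)[C@H:5]1[CH:7]=[CH:9][CH:1]=[C:6]1C(=O)C(F)(F)F>>C[Si:3](C)(C)[C:6]1(C(=O)C(F)(F)F)[CH:5]=[CH:7][CH:9]=[CH:1]1`

`C[Si:3](C)(C)[C@@H:5]1[CH:7]=[CH:9][CH:1]=[C:6]1c1ccco1>>C[Si:3](C)(C)[C:6]1(c2ccco2)[CH:5]=[CH:7][CH:9]=[CH:1]1`

One class holds both reactions shown: taken from left to right as drawn, either one is a [1,5]-sigmatropic shift of a silyl group around a cyclopentadiene ring.

The single change between the two structures is the group on C6: a trifluoroacetyl group in the trifluoroacetyl member, a 2-furyl group in the 2-furyl member. The trifluoroacetyl group is joined to C6 through its carbonyl carbon, which also carries a trifluoromethyl group. The 2-furyl group is joined to C6 through the furan ring carbon next to the ring oxygen. The left-hand side of each reaction is a substituted cyclopentadiene, with the ring atoms in the order C5, C7, C9, C1, C6. There, C5 is the saturated ring atom and carries a hydrogen and the trimethylsilyl group, whose silicon is Si3. The right-hand side is an isomer in which C6 is the saturated ring atom. In both reactions, the bond Si3-C6 forms and the bond Si3-C5 breaks. C5-C7 rises to a double bond, and C1-C9 rises to a double bond. C9-C7 drops to a single bond, and C6-C1 drops to a single bond. The changed group stands directly on C6, an atom whose bonds change, on both sides. On the left-hand side, its carbon neighbour C6 is a ring atom next to C5, which bears Si3. On the right-hand side, the changed group and Si3 are both bonded to C6.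

The four reaction energies are electronic energies, computed for the gas phase; right-hand side less left-hand side, taken between the reactant and the product, each at its lowest located minimum: that is either member's reaction energy; the four numbers rest on the structures optimised at B3LYP-D3(BJ)/def2-SVP; which member has the lower, that is the more negative, reaction energy is said only for differences above 1.0 kcal/mol.

Taken at M06-2X/def2-TZVP, the reaction energy is 5.1 kcal/mol in the trifluoroacetyl member's case and 6.2 kcal/mol in the 2-furyl member's; the difference comes to 1.1 kcal/mol, and the lower value belongs to the trifluoroacetyl member.

At ωB97M-V/def2-TZVP the trifluoroacetyl member shows a reaction energy of 4.7 kcal/mol, the 2-furyl member one of 5.3 kcal/mol; with a difference of 0.6 kcal/mol no lower member is named.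

The difference, the 2-furyl member's reaction energy less the trifluoroacetyl member's, is itself a reaction energy: that of a formal exchange, the 2-furyl member's reaction run forwards and the trifluoroacetyl member's run backwards.

Putting ωB97M-V/def2-TZVP in place of M06-2X/def2-TZVP shifts the trifluoroacetyl member's reaction energy by -0.4 kcal/mol and the 2-furyl member's by -0.9 kcal/mol; the difference between the two changes by 0.5 kcal/mol, from +1.1 kcal/mol to +0.6 kcal/mol.

From 107 reactions of this class 132 pairs were formed and counted: by size, reaction energies shift by 0.4 kcal/mol in the median and differences change by 0.3 kcal/mol; eight in ten differences change by no more than 0.6 kcal/mol; ranking is possible at M06-2X/def2-TZVP for 114 pairs: at ωB97M-V/def2-TZVP the ranking comes out the same in 111, opposite in none, too close to call in 3; this pair was itself counted.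

Looking ahead to the next pair of this class, take the difference at ωB97M-V/def2-TZVP to be its value at M06-2X/def2-TZVP: within 0.6 kcal/mol of that value eight times out of ten; the lower member stays the lower in 111 of 114 pairs that can be ranked; single reaction energies are shifted more, but less than twice as much: 0.4 kcal/mol against 0.3 kcal/mol in the median; the accuracy of either level is not what these counts test.

This pair: a change of 0.5 kcal/mol in the difference, within the 0.6 kcal/mol that covers eight pairs in ten; at M06-2X/def2-TZVP the lower reaction energy belongs to the trifluoroacetyl member; at ωB97M-V/def2-TZVP the call is too close.

How often such an estimate holds was counted on some computed cases of the class; for further cases it may hold less often.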